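Question: for the step below, how high is the barrier, and how far does that number differ from level to level?

In the reaction as drawn, `CS(=O)(=O)[N:2]=[N+:6]=[N-:5].C[C:4](C=O)=[CH2:9]>>CS(=O)(=O)[N:2]1[N:6]=[N:5][CH2:9][C@@:4]1(C)C=O`, N2 is the azide nitrogen that carries the methylsulfonyl group, N6 is the middle nitrogen of the azide and N5 is its end nitrogen. On the alkene, C4 carries a methyl group and an aldehyde group, while C9 is a methylene end. As drawn, from left to right, this step is a 1,3-dipolar cycloaddition of an azide to an alkene. Two bonds form, N2-C4 and N5-C9, and the product is a ring of five atoms. C4-C9 drops to a single bond, and so does N2-N6. At the saddle point the reacting atoms form a ring of five atoms, and the non-reacting carbonyl group on C4 is s-cis, with its oxygen on the same side of its bond to C4 as the double bond C4-C9.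

The saddle point and the minima on both sides were optimised at B3LYP-D3(BJ)/def2-SVP, and every other level is a single point on those geometries. What does each of the other levels do to the barrier, and what is the barrier at each?

Unless something else is named, barriers are counted from the separated molecules and given in electronic energy, in the gas phase, at B3LYP-D3(BJ)/def2-SVP. The shifts come ahead of the barriers themselves. With B3LYP-D3(BJ)/def2-SVP as the reference, B3LYP/6-31G(d)//B3LYP-D3(BJ)/def2-SVP gives a barrier, counted from the separated molecules, that is 8.5 kcal/mol higher, in electronic energy in the gas phase. Three further levels share one functional and differ in basis set, and they are taken in turn. With B3LYP-D3(BJ)/def2-SVP as the reference, M06-2X/6-31G(d)//B3LYP-D3(BJ)/def2-SVP gives a barrier, counted from the separated molecules, that is 4.6 kcal/mol higher, in electronic energy in the gas phase. The next basis set brings a second shift: with B3LYP-D3(BJ)/def2-SVP as the reference, M06-2X/6-311+G(d,p)//B3LYP-D3(BJ)/def2-SVP gives a barrier, counted from the separated molecules, that is 5.9 kcal/mol higher, in electronic energy in the gas phase. The third basis set completes the series: with B3LYP-D3(BJ)/def2-SVP as the reference, M06-2X/def2-TZVP//B3LYP-D3(BJ)/def2-SVP gives a barrier, counted from the separated molecules, that is 10.7 kcal/mol higher, in electronic energy in the gas phase.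

Now the barriers, in the same order. The reference calculation places the saddle point at an 11.7 kcal/mol barrier above the separated molecules, in electronic energy at B3LYP-D3(BJ)/def2-SVP in the gas phase. Next in the series stands a 20.2 kcal/mol barrier above the separated molecules, in electronic energy at B3LYP/6-31G(d)//B3LYP-D3(BJ)/def2-SVP in the gas phase. The three remaining levels begin with a 16.3 kcal/mol barrier above the separated molecules, in electronic energy at M06-2X/6-31G(d)//B3LYP-D3(BJ)/def2-SVP in the gas phase. After it comes a 17.6 kcal/mol barrier above the separated molecules, in electronic energy at M06-2X/6-311+G(d,p)//B3LYP-D3(BJ)/def2-SVP in the gas phase. The series closes with a 22.4 kcal/mol barrier above the separated molecules, in electronic energy at M06-2X/def2-TZVP//B3LYP-D3(BJ)/def2-SVP in the gas phase.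

The two ends of the step remain to be compared, in the same order of levels. The reference calculation has a reaction energy that comes to -23.8 kcal/mol between the separate, relaxed molecules of the two sides, in electronic energy at B3LYP-D3(BJ)/def2-SVP in the gas phase. Next stands a reaction energy that comes to -14.8 kcal/mol between the separate, relaxed molecules of the two sides, in electronic energy at B3LYP/6-31G(d)//B3LYP-D3(BJ)/def2-SVP in the gas phase. The three remaining levels begin with a reaction energy that comes to -30.4 kcal/mol between the separate, relaxed molecules of the two sides, in electronic energy at M06-2X/6-31G(d)//B3LYP-D3(BJ)/def2-SVP in the gas phase. After it comes a reaction energy that comes to -27.9 kcal/mol between the separate, relaxed molecules of the two sides, in electronic energy at M06-2X/6-311+G(d,p)//B3LYP-D3(BJ)/def2-SVP in the gas phase. The series closes with a reaction energy that comes to -21.8 kcal/mol between the separate, relaxed molecules of the two sides, in electronic energy at M06-2X/def2-TZVP//B3LYP-D3(BJ)/def2-SVP in the gas phase.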